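Let us put on the board what the forecaster could see, and what not. It had the drawn reactant `C=[C:2](/[CH:3]=[CH:4]\N)[CH:7](O)[OH:8]`, the two products `O=CO` and `C=C=CCN`, the bonds that change, the method and the medium. It had no energy, no length, no bond order from the calculation.

We read the drawing ourselves for a moment. C7 carries two hydroxyl groups and is joined to C2. C2 bears a methylene group and is joined to C3, C3 is doubly bonded to C4, and C4 carries the amino group. H8 sits on O8. In the reaction H8 leaves O8 and goes to C4, so that O8-H8 breaks and C4-H8 forms, and C7-C2 breaks. C7-O8 rises to a double bond, C2-C3 rises to a double bond, C3-C4 drops to a single bond. At the transition state the reacting atoms form a ring of six atoms.

Now the reasoning from the structures alone. The forecaster reasoned that the amino group on C4 should make that carbon eager to take up the migrating hydrogen, and that this should bring the barrier down; the premise is mistaken, since in an enamine the nitrogen makes the far carbon, here C3, the basic one. The forecaster argued that the second hydroxyl group on C7 should ease the cleavage of the carbon-carbon bond, since a stable acid would be released. Against this it expected a cost for making the cumulated double bonds and for breaking a carbon-carbon single bond. On balance it expected a barrier somewhat under what it thought usual for this kind of fragmentation. For the geometry, the forecaster thought that the hydrogen transfer should be fairly advanced because of what it had mistaken for a good acceptor carbon, and that the carbon-carbon bond would be stretched but not gone. The forecaster judged that the events would run synchronously enough for a central transition state.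

We turn to the optimised saddle point, and we start with the hydrogen. In the reactant we have O8-H8 at 0.97 Å at the reactant end of the path. At the top the calculation finds O8-H8 at 1.36 Å at the transition state, with C4-H8 at 1.30 Å. On this oxygen-hydrogen distance, the forecast of 1.30 Å for O8-H8 is 0.06 Å shorter than the calculated value and counts as a hit.

Next comes the carbon-carbon bond that has to go. It starts as C7-C2 at 1.52 Å at the reactant end of the path, and the saddle point shows C7-C2 at 2.02 Å at the transition state. The forecast of 2.10 Å for C7-C2 is 0.08 Å longer than the calculated value and counts as a hit.

What moves along the reaction coordinate? The saddle point has a single imaginary frequency of 1192i cm-1; of the stretching of the three forming and breaking bonds in the imaginary mode, O8-H8 makes up 55%, and of the stretching of the three forming and breaking bonds in the imaginary mode, C4-H8 makes up 41%.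

How far have the bonds come? A word on terms: by bond order is meant the Wiberg bond order in the IAO basis, by charge the IAO charge, at B3LYP-D3(BJ)/def2-SVP. For the three bonds one by one: C4-H8 has made 54% of its change in bond order at the transition state, O8-H8 has made 61% of its change in bond order, and C7-C2 has made 55% of its change in bond order. Across the three, on average the three forming and breaking bonds stand at 56% of their change in bond order. We also get a synchronicity of 0.96 at the transition state, and the path runs in one stage. As to where on the path this saddle point lies, the blind forecast that the transition state would be central holds: this is a central transition state.

That leaves the energy, and here we need a convention: what follows is electronic energy at ωB97M-V/def2-TZVP on geometries from B3LYP-D3(BJ)/def2-SVP in the gas phase wherever nothing else is named, with each barrier counted from the minimum at the reactant end of the path. Between the two ends the calculation gives a reaction energy of 13.5 kcal/mol in electronic energy between the minima at the two ends of the path at ωB97M-V/def2-TZVP//B3LYP-D3(BJ)/def2-SVP in the gas phase. For the climb itself we write down a barrier in electronic energy above the minimum at the reactant end of the path at ωB97M-V/def2-TZVP//B3LYP-D3(BJ)/def2-SVP in the gas phase that comes to 58.6 kcal/mol. Set against that height, the blind forecast of 33.0 kcal/mol for the barrier in electronic energy above the minimum at the reactant end of the path at ωB97M-V/def2-TZVP//B3LYP-D3(BJ)/def2-SVP in the gas phase lies 25.6 kcal/mol under the calculated value.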